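Notes on `[NH:6]=[CH2:1].C=[C:9]=[CH:8][CH2:4]N>>C=[C:9](/[CH:8]=[CH:4]\N)[CH2:1][NH2:6]`. Reading the drawn structures: the imine `[CH2:1]=[NH:6]` carries nothing but hydrogens on C1 and N6. In `C=[C:9]=[CH:8][CH2:4]N` C9 is the middle carbon of the cumulated diene unit, C8 is its inner end, and C4 is the saturated carbon next door. C4 bears the amino group and H4. The product is one molecule, `C=C(/C=C\N)CN`.

What has to change: C1-C9 forms, N6-H4 forms, C4-H4 breaks. Among the drawn multiple bonds, C9-C8 drops to a single bond, C8-C4 rises to a double bond, and C1-N6 drops to a single bond. C1, N6, H4, C4, C8 and C9 are the reacting atoms, and at the transition state they form a ring of six atoms.

The forecaster reasoned that a conjugated diene with the amino group attached to its new double bond should emerge, and that this should bring the barrier below that of a plain alkene partner. It thought that an imine without activating groups would be a mediocre partner, so that the barrier should not come out small. The forecaster argued that the amino group on C4 donates electron density and thereby loosens the bond from C4 to H4. It therefore expected C4-H4 to be stretched considerably at the saddle point, with N6-H4 still long. The forecaster concluded that C4-H4 should be further along than N6-H4.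

The saddle point and the energies are the RGD1 data set's: electronic energies at B3LYP-D3/TZVP in the gas phase, each side as the set optimised it, each molecule on its own. The set assigned the saddle point to this reaction with a trained classifier and reports no path followed from it at a DFT level. Bond orders (Wiberg, IAO basis) and IAO charges are ours, at B3LYP-D3(BJ)/def2-SVP on the set's geometries.

How long are the three forming and breaking bonds? The optimised saddle point has 2.21 Å for C1-C9 and 1.34 Å for N6-H4 and 1.35 Å for C4-H4 at the transition state. For the breaking bond, the forecast of 1.33 Å for C4-H4 was 0.02 Å too short, which counts as a hit. On the bond to nitrogen: the forecast of 1.38 Å for N6-H4 was 0.04 Å too long, which counts as a hit.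

How far has each come? By the bond orders, C4-H4 has made 52% of its change in bond order, and N6-H4 has made 47% of its change in bond order. The blind forecast that C4-H4 would be further along than N6-H4 at the transition state does not hold: C4-H4 and N6-H4 are about equally far along at the transition state. For the carbon-carbon bond, C1-C9 has made 36% of its change in bond order at the transition state. Over the set, the three forming and breaking bonds have made 45% of their change in bond order on average, and the saddle point is central. The ring's multiple bonds show a C9-C8 bond order of 1.52 at the transition state, a C8-C4 bond order of 1.28 and a C1-N6 bond order of 1.53.

How high is the climb? The calculation gives a 26.3 kcal/mol barrier above the separate reactants. Set against that number, the blind forecast of 27.0 kcal/mol for the barrier was 0.7 kcal/mol too high, which counts as a hit. Comparing the two sides yields a reaction energy that comes to -44.1 kcal/mol. The way back faces a 70.4 kcal/mol reverse barrier above the product.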